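On seeing `C[N:7](C)/[C:4](N)=[N:6]\[CH:2](C)N>>C[N:7](C)[CH:2](C)N.N[C:4]#[N:6]` the forecaster thought of a migration across a ring of four atoms. Read the scheme as any chemist would: one molecule goes in and two come out. On the left, C2 carries a methyl group and an amino group and is joined to N6. N6 is double-bonded to C4, and C4 carries an amino group and the dimethylamino nitrogen N7. On the right, C2 is joined to N7, and C4 and N6 are triply bonded in the small fragment `[N:6]#[C:4]N`. Two bonds break, C2-N6 and N7-C4, and one forms, C2-N7. The ring at the transition state is made of C2, N6, C4 and N7.

The forecaster judged a purely concerted, symmetric shift through so small a ring to be strongly disfavoured. The amino group on C2 should soften the climb. As C2-N6 stretched, C2 could take on iminium character with the help of that amino group. The forecaster pictured the transition state as an incipient iminium ion still held by the departing and arriving nitrogens. N7 should be a reasonable nucleophile toward such a carbon. The forecaster inferred a barrier below that of a forbidden shift of an alkyl group and above that of a simple proton transfer.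

The same reasoning extended to the geometry. C2-N6 should be well broken at the transition state, since the migrating carbon would have to be nearly free to swing toward N7. The forecaster reasoned that N7-C4 would stretch only moderately, since it would be a strong amidine-type bond whose cleavage would trail the migration. With one bond largely broken and the other only partly loosened, the forecaster concluded that the transition state would be central.

Now to the calculation. How high is the climb? Unless something else is named, an energy here is an electronic energy at ωB97M-V/def2-TZVP on geometries from B3LYP-D3(BJ)/def2-SVP in the gas phase, and a barrier is counted from the minimum at the reactant end of the path. Keeping the structures of the saddle point and of the minima on both sides as B3LYP-D3(BJ)/def2-SVP gave them, the barrier in electronic energy above the minimum at the reactant end of the path in the gas phase is 73.0 kcal/mol at B3LYP-D3(BJ)/def2-SVP, 76.8 kcal/mol at M06-2X/def2-TZVP and 75.4 kcal/mol at ωB97M-V/def2-TZVP. The blind forecast of 40.0 kcal/mol for the barrier in electronic energy above the minimum at the reactant end of the path at ωB97M-V/def2-TZVP//B3LYP-D3(BJ)/def2-SVP in the gas phase came out 35.4 kcal/mol too low. For the step as a whole the calculation has a reaction energy of 7.8 kcal/mol in electronic energy between the minima at the two ends of the path at ωB97M-V/def2-TZVP//B3LYP-D3(BJ)/def2-SVP in the gas phase.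

Where does the migrating carbon stand when it crosses the top? The optimised structures show C2-N6 measuring 1.45 Å at the reactant end of the path and C2-N6 measuring 2.53 Å at the transition state. The forecast of 2.05 Å for C2-N6 came out 0.48 Å too short.

Across the ring, the calculation has N7-C4 measuring 1.40 Å at the reactant end of the path and N7-C4 measuring 1.52 Å at the transition state. The forecast of 1.58 Å for N7-C4 came out 0.06 Å too long, which counts as a hit.

On the arriving side stand C2-N7 measuring 2.36 Å and C2-N7 measuring 1.51 Å at the product end of the path.

What does the bonding look like at the top of the climb? By bond order is meant the Wiberg bond order in the IAO basis, by charge the IAO charge, at B3LYP-D3(BJ)/def2-SVP. Bond by bond there are C2-N7 with a bond order of 0.24 at the transition state, C2-N6 with a bond order of 0.19 and N7-C4 with a bond order of 0.81. Alongside stands C4-N6 with a bond order of 2.09. The path runs in one stage, and along the path C2-N6 changes before N7-C4. In terms of progress, C2-N6 stands at 81% of its change in bond order at the transition state. For the new bond, C2-N7 stands at 26% of its change in bond order. The remaining bond reads the same way: N7-C4 stands at 26% of its change in bond order. The three forming and breaking bonds have made 44% of their change in bond order on average. The blind forecast that the transition state would be central holds: the transition state is central.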